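Hydrogen is the sole substituent on the reacting carbons in `[CH:7]#[N+:9][S-:6].[CH2:2]=[O:5]>>[CH:7]1=[N:9][S:6][O:5][CH2:2]1`: one on C7, two on C2. As drawn, from left to right, this step is a 1,3-dipolar cycloaddition of a nitrile sulfide to a carbonyl group. This way round is one of two ways in which these two partners could add; calculation alone does not settle which way such partners take in an experiment. In the nitrile sulfide, C7 is triply bonded to N9, which carries a formal positive charge, and N9 is singly bonded to S6, which carries a formal negative charge. The carbonyl partner is formaldehyde, with C2 doubly bonded to O5. The new bond C7-C2 forms at the carbon end of the nitrile sulfide, and the new bond S6-O5 forms at its sulfur end. The triple bond C7-N9 becomes a double bond, and C2-O5 drops to a single bond. The product `[CH:7]1=[N:9][S:6][O:5][CH2:2]1` contains a new five-membered ring, and N9 and S6 bear no formal charge there. Electronic energies in the gas phase, barriers from the separated molecules; both levels on geometries from B3LYP-D3(BJ)/def2-SVP. Between B3LYP/def2-SVP and B3LYP-D3(BJ)/def2-SVP this step's barrier moves by -3.7 kcal/mol: from 13.3 kcal/mol to 9.6 kcal/mol. The median move among 52 steps of its class computed alike is -7.7 kcal/mol; between -9.1 kcal/mol and -6.0 kcal/mol fall eight of ten moves: this step lies over the upper end of that span. Take the barrier at B3LYP/def2-SVP of a next step computed alike and add the median of its class; the barrier at B3LYP-D3(BJ)/def2-SVP should lie within 1.7 kcal/mol of that: in the class itself that held for eight of ten or more of the steps. This step's own barriers, 13.3 kcal/mol at B3LYP/def2-SVP and 9.6 kcal/mol at B3LYP-D3(BJ)/def2-SVP, differ by 3.7 kcal/mol; after the median is added the sum, 5.6 kcal/mol, stands 4.0 kcal/mol away, outside the allowance; for this one step adding the median widens the miss. This step does not belong to the 52 steps counted.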